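`[CH2:6]=[N+:9]=[N-:4].c1coc([C:1]#[CH:3])n1>>c1coc([C:1]2=[CH:3][CH2:6][N:9]=[N:4]2)n1`

`[CH2:6]=[N+:9]=[N-:4].COC(=O)c1ccc([C:1]#[CH:3])cc1>>COC(=O)c1ccc([C:1]2=[CH:3][CH2:6][N:9]=[N:4]2)cc1`

As drawn, from left to right, either reaction is a 1,3-dipolar cycloaddition of a diazo compound to an alkyne.

One thing differs between these two drawings: the group on C1 of the alkyne. In the oxazol-2-yl member that group is an oxazole ring, five atoms including one oxygen and one nitrogen, joined to C1 through the ring carbon that stands between those two atoms. In the 4-(methoxycarbonyl)phenyl member it is a benzene ring joined to C1, with a methyl ester on the ring carbon opposite that junction.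

The other partner is the same in both reactions: diazomethane, with its methylene carbon C6 double-bonded to the central nitrogen N9, and N9 double-bonded to the end nitrogen N4. As drawn, N9 carries the plus charge and N4 the minus charge. Each alkyne is terminal: C1 carries the group, C3 carries a hydrogen, and a triple bond joins them.

Two bonds form in each reaction: C6-C3 and N4-C1. Nothing breaks outright as drawn. C6-N9 drops to a single bond, and C3-C1 drops to a double bond. The changed group sits directly on C1, an atom that gains a bond.

Each product is a neutral five-membered ring of C1, C3, C6, N9 and N4, with a double bond between C1 and C3, another between N9 and N4, and a methylene at C6. The changed group stays on C1, next to N4.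

Which barrier is the lower is said only for gaps over 1.0 kcal/mol; all barriers here are electronic energies from one level, B3LYP-D3(BJ)/def2-SVP; one set of geometries, from the gas phase, serves both media; the zero of both barriers is the separated molecules.

The oxazol-2-yl member comes to a barrier of 10.7 kcal/mol in the gas phase, the 4-(methoxycarbonyl)phenyl member to one of 11.7 kcal/mol; at 1.0 kcal/mol apart the two are too close to call.

In a conductor-like polarizable continuum model of toluene the calculation gives 10.4 kcal/mol for the oxazol-2-yl member and 11.5 kcal/mol for the 4-(methoxycarbonyl)phenyl member: the two lie 1.1 kcal/mol apart, and the oxazol-2-yl member has the lower barrier.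

With the change of medium the oxazol-2-yl member's barrier moves by -0.3 kcal/mol and the 4-(methoxycarbonyl)phenyl member's by -0.2 kcal/mol; the 4-(methoxycarbonyl)phenyl member's barrier less the oxazol-2-yl member's makes a gap of +1.0 kcal/mol before the change and of +1.1 kcal/mol after, a move of 0.1 kcal/mol.

Among 326 counted pairs that 312 reactions of the class form, by size, the median move is 0.9 kcal/mol for a barrier and 0.3 kcal/mol for a gap, and eight gaps of ten move by 0.7 kcal/mol or less; where the gap is called in the gas phase, in 225 pairs, the order holds in the conductor-like model of toluene in 211, turns in none and is too close to call in 14; this pair is one of those counted.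

For a further pair of this class, the gap in the gas phase stands for the gap in the conductor-like model of toluene, give or take 0.7 kcal/mol in eight cases of ten; a single barrier is another matter: its median move, 0.9 kcal/mol, is at least twice the gap's, 0.3 kcal/mol; none of these numbers says how accurate the continuum model is.

The gap of this pair moves by 0.1 kcal/mol, which lies within the 0.7 kcal/mol that covers eight cases of ten; in the gas phase the two are too close to call; in the conductor-like model of toluene the oxazol-2-yl member has the lower barrier.

How often such an estimate holds was counted on some computed cases of the class; for further cases it may hold less often.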